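What does the drawing itself commit us to? Here it is: `CC(C)(C)OC(=O)[C:8]#[C:3][CH2:5][O:4][S:9]C>>CC(C)(C)OC(=O)[C:8]([S@@:9](C)=[O:4])=[C:3]=[CH2:5]`. C8 carries the tert-butyl ester group and a triple bond to C3. C3 is joined to the methylene carbon C5, C5 to O4, and O4 to S9, which bears a methyl group. As drawn, from left to right, this step is a [2,3]-sigmatropic rearrangement of a propargylic sulfenate to an allenyl sulfoxide. Which bonds have to change? C8-S9 forms and C5-O4 breaks. In the drawn product, C3-C5 rises to a double bond, O4-S9 rises to a double bond, and C8-C3 drops to a double bond. The reacting atoms form a ring of five atoms at the transition state.

What could be inferred before any energy is known? The forecaster reasoned that the ester on C8 should pull density from that carbon. It reasoned that this pull would ease attack by sulfur at C8, mistaking C8 for the electrophilic end of the alkyne, which in this conjugated ester is the far carbon, C3. The forecaster pictured a compact ring reached with no intermediate. It expected the barrier to sit at the lower edge of the range for a thermal rearrangement. The forecaster argued that a weak sulfur-oxygen single bond would be traded for a strong sulfinyl bond plus a carbon-sulfur bond. The conjugated ester should add a little stabilisation. The forecaster expected a clearly downhill step.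

Before any number is trusted, one must ask what kind of number it is. What follows is electronic energy at ωB97M-V/def2-TZVP on geometries from B3LYP-D3(BJ)/def2-SVP in the gas phase, with each barrier counted from the reactant at its lowest located minimum, wherever nothing else is named. Counted that way, the step costs a barrier of 12.7 kcal/mol above the reactant at its lowest located minimum, in electronic energy at ωB97M-V/def2-TZVP//B3LYP-D3(BJ)/def2-SVP in the gas phase. As to the climb, the blind forecast of 19.0 kcal/mol for the barrier in electronic energy above the reactant at its lowest located minimum at ωB97M-V/def2-TZVP//B3LYP-D3(BJ)/def2-SVP in the gas phase turned out 6.3 kcal/mol too high.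

Is that the only figure the saddle point can carry? Vibrations enter next, and the calculation has a barrier of 11.5 kcal/mol above the reactant at its lowest located minimum, in electronic energy with zero-point energy at ωB97M-V/def2-TZVP//B3LYP-D3(BJ)/def2-SVP in the gas phase. Thermal terms bring a barrier of 10.9 kcal/mol above the reactant at its lowest located minimum, in enthalpy at ωB97M-V/def2-TZVP//B3LYP-D3(BJ)/def2-SVP in the gas phase. The step then shows a barrier of 13.3 kcal/mol above the reactant at its lowest located minimum, in free energy (harmonic, 1 M) at ωB97M-V/def2-TZVP//B3LYP-D3(BJ)/def2-SVP in the gas phase. The treatment of low modes after Grimme places each vibration's entropy between that of a harmonic oscillator and that of a free rotor, closer to the rotor the softer the vibration, and leaves zero-point energy and enthalpy harmonic. With that treatment the figure is a barrier of 12.5 kcal/mol above the reactant at its lowest located minimum, in free energy (low modes after Grimme, 1 M) at ωB97M-V/def2-TZVP//B3LYP-D3(BJ)/def2-SVP in the gas phase.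

Does the answer depend on the functional and basis set? On unchanged geometries, the barrier in electronic energy above the reactant at its lowest located minimum in the gas phase, always with the saddle point and the minima on both sides as optimised at B3LYP-D3(BJ)/def2-SVP, comes to 16.7 kcal/mol at B3LYP-D3(BJ)/def2-SVP, 10.7 kcal/mol at B3LYP-D3(BJ)/def2-TZVP, 16.1 kcal/mol at M06-2X/def2-TZVP, 8.4 kcal/mol at PBE0-D3(BJ)/def2-TZVP and 12.7 kcal/mol at ωB97M-V/def2-TZVP.

What of a continuum around the molecule? At B3LYP-D3(BJ)/def2-SVP, in electronic energy, the SMD (solvation model based on density) continuum model of acetonitrile in place of the gas phase lowers the barrier, counted from the reactant at its lowest located minimum, by 1.2 kcal/mol. For the other solvent, at B3LYP-D3(BJ)/def2-SVP, in electronic energy, the SMD (solvation model based on density) continuum model of toluene in place of the gas phase moves the barrier, counted from the reactant at its lowest located minimum, by 0.0 kcal/mol: the two values count as about the same.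

Where does the step lead? The step has a reaction energy of -7.5 kcal/mol between the minima at the two ends of the path, in electronic energy at ωB97M-V/def2-TZVP//B3LYP-D3(BJ)/def2-SVP in the gas phase. The blind forecast of -22.0 kcal/mol for the reaction energy in electronic energy between the reactant and the product, each at its lowest located minimum at ωB97M-V/def2-TZVP//B3LYP-D3(BJ)/def2-SVP in the gas phase turned out 14.5 kcal/mol too low.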